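`COc1ccc([C:5](=[O:3])[CH2:1][SiH3:4])cc1`

The question is how high the barrier of this step stands, and what number each kind of energy gives for it.

In the reactant a silyl group sits on the methylene carbon C1. C1 is joined to the carbonyl carbon C5, which bears O3 and a benzene ring with a methoxy group para to C5. The reaction as drawn is `COc1ccc([C:5](=[O:3])[CH2:1][SiH3:4])cc1>>COc1ccc([C:5]([O:3][SiH3:4])=[CH2:1])cc1`. As drawn, from left to right, this step is a 1,3-shift of a silyl group from carbon to oxygen. Si4-O3 forms and Si4-C1 breaks, while C1-C5 rises to a double bond and C5-O3 drops to a single bond.

The forecaster reasoned that a much stronger silicon-oxygen bond would pay for the lost silicon-carbon bond. It reasoned that the weaker alkene pi bond would take back part of that gain. The forecaster expected the electron-rich aryl ring to help the product slightly more than the reactant, which is probably mistaken, as such a ring donates more strongly into a carbonyl group than into an enol ether. The forecaster concluded that the step should run downhill on balance. The forecaster pictured silicon bridging C1 and O3 at the saddle point. The forecaster thought the carbonyl oxygen a reasonable donor toward silicon. It reasoned, mistakenly, that the aryl ring would absorb the partial negative charge building at C1, though such a charge can spread onto O3 but not into a ring on C5. The height of the barrier should depend on how readily the silyl group expands its coordination, and, by the forecaster's premise about the charge, the aryl ring should lower it slightly.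

The level is ωB97M-V/def2-TZVP//B3LYP-D3(BJ)/def2-SVP in the gas phase, the energies are given in electronic energy and a barrier is counted from the reactant at its lowest located minimum, unless something else is named. For the saddle point the calculation finds a barrier of 25.6 kcal/mol above the reactant at its lowest located minimum, in electronic energy at ωB97M-V/def2-TZVP//B3LYP-D3(BJ)/def2-SVP in the gas phase. The blind forecast of 28.0 kcal/mol for the barrier in electronic energy above the reactant at its lowest located minimum at ωB97M-V/def2-TZVP//B3LYP-D3(BJ)/def2-SVP in the gas phase was 2.4 kcal/mol too high.

Zero-point motion enters next, with a barrier of 25.1 kcal/mol above the reactant at its lowest located minimum, in electronic energy with zero-point energy at ωB97M-V/def2-TZVP//B3LYP-D3(BJ)/def2-SVP in the gas phase. Enthalpy comes to a barrier of 24.6 kcal/mol above the reactant at its lowest located minimum, in enthalpy at ωB97M-V/def2-TZVP//B3LYP-D3(BJ)/def2-SVP in the gas phase. The harmonic treatment of free energy gives a barrier of 25.9 kcal/mol above the reactant at its lowest located minimum, in free energy (harmonic, 1 atm) at ωB97M-V/def2-TZVP//B3LYP-D3(BJ)/def2-SVP in the gas phase. Treating the low modes after Grimme brings a barrier of 25.7 kcal/mol above the reactant at its lowest located minimum, in free energy (low modes after Grimme, 1 atm) at ωB97M-V/def2-TZVP//B3LYP-D3(BJ)/def2-SVP in the gas phase.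

For dissolved species the standard state of a free energy is a fixed reference concentration, where a gas takes a fixed reference pressure. On the molar standard state the harmonic treatment gives a barrier of 25.9 kcal/mol above the reactant at its lowest located minimum, in free energy (harmonic, 1 M) at ωB97M-V/def2-TZVP//B3LYP-D3(BJ)/def2-SVP in the gas phase. The low modes after Grimme give a barrier of 25.7 kcal/mol above the reactant at its lowest located minimum, in free energy (low modes after Grimme, 1 M) at ωB97M-V/def2-TZVP//B3LYP-D3(BJ)/def2-SVP in the gas phase.

The step leads on to the silyl enol ether drawn on the right. The path closes with a reaction energy of -5.9 kcal/mol between the minima at the two ends of the path, in electronic energy at ωB97M-V/def2-TZVP//B3LYP-D3(BJ)/def2-SVP in the gas phase. The same path carries a reaction energy of -3.1 kcal/mol between the minima at the two ends of the path, in electronic energy at B3LYP-D3(BJ)/def2-SVP in the gas phase. The step ends with a reaction energy of -5.9 kcal/mol between the reactant and the product, each at its lowest located minimum, in electronic energy at ωB97M-V/def2-TZVP//B3LYP-D3(BJ)/def2-SVP in the gas phase. The blind forecast of -16.0 kcal/mol for the reaction energy in electronic energy between the reactant and the product, each at its lowest located minimum at ωB97M-V/def2-TZVP//B3LYP-D3(BJ)/def2-SVP in the gas phase was 10.1 kcal/mol too low.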